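How high is the barrier of `COC(=O)[C@H:9]([CH3:5])[N+:6](C)(C)[O-:8]>>COC(=O)[CH:9]=[CH2:5].C[N:6](C)[OH:8]`?

Start with the bonds. H5-O8 forms, H5-C5 breaks, C9-N6 breaks, and C5-C9 rises to a double bond. That makes one bond formed and two broken, with one carbon-carbon bond gaining order, all in the same step.

Now read the reactant, `COC(=O)[C@H:9]([CH3:5])[N+:6](C)(C)[O-:8]`, atom by atom. C9 carries four groups: the methyl ester group, the carbon C5, the nitrogen N6 and one hydrogen. N6 has four bonds, to C9, to two methyl groups and to O8. As drawn, N6 bears a positive formal charge. O8 is bonded to N6 alone and bears a negative formal charge, so the reactant is neutral overall, with its two formal charges on neighbouring atoms. H5 is one of the three hydrogens on C5.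

Follow the atoms to the products. H5 starts on C5 and ends on O8, the atom that bore the negative formal charge. N6 parts from C9, keeps its two methyl groups and O8, and carries no formal charge in `CN(C)O`. C5 now has two hydrogens. C9 keeps its ester group and its one hydrogen, and C5 and C9 are joined by a double bond in the alkene `[CH2:5]=[CH:9]C(=O)OC`. C9 is a stereocentre in the reactant, and the alkene has none. The ester group stands unchanged on both sides.

All the changes lie on the chain H5, C5, C9, N6, O8, and the one new bond joins the two ends of that chain. In the calculation, the transition state of this step has the ester carbonyl group s-trans to the forming C5-C9 double bond. What remains is the height of that saddle point.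

Each number in a solvent rests on single points at the gas-phase geometries, in electronic energy at B3LYP-D3(BJ)/def2-SVP, and is set against the gas phase; the barrier is counted from the minimum at the reactant end of the path; up to 0.5 kcal/mol counts as about the same.

For this step the calculation gives a barrier of 11.6 kcal/mol in the gas phase.

With the conductor-like model, acetonitrile raises the barrier by 4.5 kcal/mol; toluene raises it by 2.4 kcal/mol.

With SMD, acetonitrile raises the barrier by 3.3 kcal/mol; toluene raises it by 1.3 kcal/mol.

The two continuum models part most for acetonitrile: SMD gives a barrier 1.2 kcal/mol lower than the conductor-like model.

The charges are IAO charges.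

The named atoms are H5, the hydrogen that passes from C5 to O8; C5, the methyl carbon; C9, the carbon bearing the ester group; N6, the nitrogen; and O8, the oxygen on it: at them H5-O8 forms, H5-C5 and C9-N6 break, and C5-C9 rises to a double bond.

At the transition state the named atoms bear 0.28 e less charge, signs aside, than at the reactant end of the path.

Of every 100 steps computed alike whose named atoms bear over 0.10 e less charge, signs aside, at the transition state, acetonitrile in the conductor-like model lowers the barrier in 31, leaves it about the same in 37 and raises it in 32: this step is one of the 32 with the higher barrier; in SMD acetonitrile raises this step's barrier. For steps of this kind the more reliable ωB97M-V/def2-TZVP puts the gas-phase barrier about 9 kcal/mol higher than B3LYP-D3(BJ)/def2-SVP does, which would make it about 21 kcal/mol for this step.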